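Let us put on the board what the forecaster could see, and what it could not. It had the two drawn structures, the reactant `O=C1N[CH:5]2[NH:8][CH:9]2O1` and the product `[O-]C1=[NH+][CH:5]=[NH+:8][CH-:9]O1`, the list of bonds that change, and the level and medium that were asked for. It had no energy, no length and no charge from the calculation.

We read the drawing ourselves for a moment. In the reactant a three-membered ring of C5, N8 and C9 shares the C9-C5 edge with a five-membered ring that holds the carbonyl group. C5 carries the nitrogen of that second ring and C9 carries its oxygen. C9-C5 breaks, no bond forms, and the two rings merge into one six-membered ring. In the product as drawn, C9 bears a negative formal charge and N8 a positive one.

Now the forecast. The forecaster pictured the two carbons rotating as the bond stretches. It reasoned that the nitrogen on C5 and the oxygen on C9 would feed into the developing termini, and that this should make the stretching cheaper than in an unsubstituted ring. The forecaster argued that the second ring would limit the freedom to rotate. It expected a charge-separated product lying high in energy. On the barrier, the forecaster guessed a value it thought typical of openings helped by heteroatoms. On the geometry, it expected the breaking bond to stand roughly midway between intact and separated, so the transition state would be central.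

We turn to the calculation, and we begin with geometry. The optimised reactant shows C9-C5 measuring 1.47 Å at the reactant end of the path. The saddle point, which carries a single imaginary frequency of 767i cm-1, has C9-C5 measuring 2.15 Å at the transition state. On that distance, the forecast of 2.05 Å for C9-C5 was 0.10 Å too short, which counts as a hit.

Next we ask what is left of the bond. A word on definitions: charges are IAO charges and bond orders are Wiberg bond orders in the IAO basis, at B3LYP-D3(BJ)/def2-SVP. The bond-order analysis finds C9-C5 with a bond order of 0.19 at the transition state, beside C5-N8 with a bond order of 1.30. In terms of progress, C9-C5 has covered 131% of the way to its product bond order. As for the sequence of events, along the path the bonds change in one stage. The charges on the two carbons come next. For C9 we have 0.16 e on C9 at the reactant end of the path and -0.29 e on C9 at the transition state. For C5 we have 0.04 e on C5 at the reactant end of the path and 0.23 e on C5 at the transition state. Where does the saddle point sit on the path? The blind forecast that the transition state would be central does not hold: this is a late transition state.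

That leaves the energies, and we fix the convention before we write any: the level is ωB97M-V/def2-TZVP//B3LYP-D3(BJ)/def2-SVP in the gas phase and the energies are given in electronic energy, unless something else is named; a barrier is counted from the minimum at the reactant end of the path. The far end of the path comes with a reaction energy in electronic energy between the minima at the two ends of the path at ωB97M-V/def2-TZVP//B3LYP-D3(BJ)/def2-SVP in the gas phase that comes to 34.1 kcal/mol. For the climb itself we write all three functionals on the board: the barrier in electronic energy above the minimum at the reactant end of the path in the gas phase, always with the saddle point and the minima on both sides as optimised at B3LYP-D3(BJ)/def2-SVP, comes to 60.5 kcal/mol at B3LYP-D3(BJ)/def2-SVP, 65.6 kcal/mol at M06-2X/def2-TZVP and 63.3 kcal/mol at ωB97M-V/def2-TZVP. The blind forecast of 34.0 kcal/mol for the barrier in electronic energy above the minimum at the reactant end of the path at ωB97M-V/def2-TZVP//B3LYP-D3(BJ)/def2-SVP in the gas phase was 29.3 kcal/mol too low.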